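`CC[C:3](=[O:9])/[CH:4]=[CH:6]\[O:7][C:1](C)=O`

Both molecules carry the same reacting frame. An acetyl group sits on O7, O7 is joined to C6, C6 is joined to C4 by a double bond, and C4 is joined to C3, which bears the carbonyl oxygen O9. The members differ in the remaining group on C3: ethyl in `CC[C:3](=[O:9])/[CH:4]=[CH:6]\[O:7][C:1](C)=O` and 4-pyridyl in `C[C:1](=O)[O:7]/[CH:6]=[CH:4]\[C:3](=[O:9])c1ccncc1`. The acetyl carbon C1 moves from one oxygen to the other. O9-C1 forms and O7-C1 breaks. In the same step C3-C4 rises to a double bond, C6-O7 rises to a double bond, O9-C3 drops to a single bond and C4-C6 drops to a single bond. The varied group therefore stands on an atom of the changing backbone, right beside O9, the oxygen that receives C1.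

The forecaster reasoned that O9 would have to donate electron density into C1 at the transition state. It expected the ethyl group to leave O9 a reasonably nucleophilic ketone oxygen. The forecaster thought that the 4-pyridyl group would draw density away from C3 and O9 and make O9 a poorer nucleophile. The ring should also conjugate with the carbonyl in the reactant, and the forecaster argued that part of this stabilisation would be lost as C3 became an enol-type carbon. Both effects should point the same way, toward a higher barrier for the 4-pyridyl member. The forecaster reasoned that charge spread around the ring would keep the gap between the two barriers limited.

Energies are given in electronic energy at ωB97M-V/def2-TZVP//B3LYP-D3(BJ)/def2-SVP in the gas phase, unless something else is named, and a barrier is counted from the reactant at its lowest located minimum. As to the order of the two members, the blind forecast that the ethyl member would have the lower barrier does not hold: the barrier in electronic energy above the reactant at its lowest located minimum at ωB97M-V/def2-TZVP//B3LYP-D3(BJ)/def2-SVP in the gas phase for the ethyl member, 17.8 kcal/mol, is higher than that for the 4-pyridyl member, 16.4 kcal/mol. The blind forecast of 2.0 kcal/mol for the gap by which the ethyl member would lie below the other, both barriers taken in electronic energy above the reactant at its lowest located minimum at ωB97M-V/def2-TZVP//B3LYP-D3(BJ)/def2-SVP in the gas phase, came out 3.4 kcal/mol too large. With the ethyl group on C3 in place of the 4-pyridyl group, the barrier in electronic energy above the reactant at its lowest located minimum at ωB97M-V/def2-TZVP//B3LYP-D3(BJ)/def2-SVP in the gas phase of the ethyl member lies 1.4 kcal/mol above that of the 4-pyridyl member.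

The inquiry into the transition states begins at O9, beside the varied group, and then goes on to C1 and O7. By bond order is meant the Wiberg bond order in the IAO basis, by charge the IAO charge, at B3LYP-D3(BJ)/def2-SVP. For these three atoms and the bonds O9-C1 and O7-C1, the two members are about the same in the mean share of their change in bond order that the two forming and breaking bonds have made, the charge on O9, the charge on O7, the charge on C1 and the synchronicity, all at the transition state. On the position along the path, the transition state is central in both members.

The step ends with the acetyl group on O9 and an aldehyde carbon at C6. For this end point, the reaction energy in electronic energy between the separate, relaxed molecules of the two sides at ωB97M-V/def2-TZVP//B3LYP-D3(BJ)/def2-SVP in the gas phase for the 4-pyridyl member, 2.4 kcal/mol, and that for the ethyl member, 3.2 kcal/mol, are about the same.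

The energies of the geometry optimisations offer a second view of the pair, where the barrier in electronic energy above the reactant at its lowest located minimum at B3LYP-D3(BJ)/def2-SVP in the gas phase for the 4-pyridyl member, 13.5 kcal/mol, is lower than that for the ethyl member, 15.5 kcal/mol.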